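The step as drawn: `c1(ccc(cc1NC(C1=CN(C)C(=O)C[C@H]1c1ccc(F)cc1)=O)-n1ncc(=O)n([CH2:8][C@@H:1](COC)[O:4][C:3](C)=[O:5])c1=O)C>>O=C(C1=CN(C)C(=O)C[C@H]1c1ccc(cc1)F)Nc1c(ccc(-n2c(=O)n(c(cn2)=O)/[CH:8]=[CH:1]/COC)c1)C.C[C:3]([OH:5])=[O:4]`.

At first sight the forecaster thought of one cyclic transition state, in which the carbonyl oxygen O5 should reach back and take H8 from C8.

Read left to right, the step is a loss of acetic acid from an acetate.

What do the structures show? C1 carries the acetate oxygen O4 and a methoxymethyl group, and C8 carries a ring nitrogen with two carbonyl neighbours. C1-O4 and C8-H8 break, and O5-H8 forms. C1-C8 becomes double, C3-O5 becomes single and O4-C3 rises to a double bond.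

How hard should this step be? The forecaster reasoned that cleavage of C1-O4 should outrun the proton transfer and give C1 some cationic character. It thought that the secondary nature of C1 should help. It argued that the methoxymethyl group should discourage positive charge at C1 by inductive withdrawal and raise the barrier slightly. The forecaster reasoned that the nitrogen on C8 should make H8 more acidic and assist proton removal. The forecaster concluded that these opposing effects should nearly cancel, with a slight net lowering of the barrier against simple secondary acetates.

What geometry should the transition state have? The forecaster expected C1-O4 to be strongly stretched. It reasoned that the acidity of H8 should leave the proton shared between C8 and O5, with C8-H8 clearly stretched too.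

Now the calculation, and the height of the barrier. A neural network potential named OrbMol v2 produced both geometries and energies. The potential aims to copy ωB97M-V in def2-TZVPD. A small network taught on like steps at the potential's target DFT level adjusted the electronic energies and left the geometries unchanged. The zero is the starting minimum, in gas-phase free energy (1 atm, 298 K, low modes after Grimme). The step needs an activation barrier of 47.1 kcal/mol. The blind forecast of 43.0 kcal/mol for the barrier lay 4.1 kcal/mol too low. The step as a whole comes with an energy change of 6.6 kcal/mol between the minima at either end, with the products together as one complex. The barrier is that of a single initial conformer.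

Now the bonds at the transition state. Bond orders are Wiberg's, computed with GFN2-xTB. Around H8 the calculation returns an O5-H8 bond order of 0.44 in the transition structure and a C8-H8 bond order of 0.38. The acetate carbon C3 shows a C3-O5 bond order of 1.40 and an O4-C3 bond order of 1.46. Between C1 and C8 stands a C1-C8 bond order of 1.32, with a C1-O4 bond order of 0.42 beside it.

What of the lengths? The new bond shows O5-H8 at 1.21 Å in the transition structure and O5-H8 at 0.98 Å in the path's last minimum.

How far is C1-O4 stretched? The optimised structures give C1-O4 measuring 1.44 Å at the start of the path and C1-O4 at 1.89 Å at the transition state. The guess of 2.10 Å for C1-O4 turned out 0.21 Å too long.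

And C8-H8? The computed geometries show a C8-H8 separation of 1.09 Å at the reactant end of the path and C8-H8 at 1.39 Å in the transition state. The guess of 1.31 Å for C8-H8 turned out 0.08 Å too short. The drawing leaves out a hydrogen bond from the former H8 to a carbonyl oxygen, present at the end. Thermal terms were taken from the potential without the correction.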